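What can the drawing alone tell us? The step is `CC(=O)/[CH:7]=[S+:3]/[O-:5].FC(F)(F)[C:6]#[CH:8]>>CC(=O)[C@@H:7]1[S:3][O:5][CH:8]=[C:6]1C(F)(F)F`. On the left, C7 carries an acetyl group and one hydrogen and is double-bonded to S3, which bears the positive formal charge, while O5 on S3 bears the negative one. In the alkyne, C6 carries the trifluoromethyl group and C8 carries one hydrogen. On the right, C7 is joined to C6 and O5 to C8, so the new bonds C7-C6 and O5-C8 close a five-membered ring of C7, S3, O5, C8 and C6. C7-S3 drops to a single bond, and C6-C8, a triple bond on the left, is drawn double on the right. The step drawn here, read from left to right, is a 1,3-dipolar cycloaddition of a sulfine (a thiocarbonyl oxide) to an alkyne. This sulfine has two forms, and this step starts from the one with the larger group on carbon across from the oxygen; its barrier and reaction energy count from that form alone.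

A drawing holds no energies, and a barrier means nothing until its level is named. So what has to be known first? The saddle point and the minima on both sides were optimised at B3LYP-D3(BJ)/def2-SVP, and every other level here is a single point on those geometries. In the optimised saddle point the reacting atoms form a ring of five atoms, and the acetyl group on C7 is s-cis. The level is B3LYP-D3(BJ)/def2-SVP in the gas phase, the energies are given in electronic energy and a barrier is counted from the separated molecules, unless something else is named.

How high is the barrier on those geometries, and how far does the number differ from level to level? The geometry's own level brings a barrier of 7.4 kcal/mol in electronic energy above the separated molecules at B3LYP-D3(BJ)/def2-SVP in the gas phase. The first single point keeps the basis set and leaves out the dispersion term, and it brings a barrier of 14.9 kcal/mol in electronic energy above the separated molecules at B3LYP/def2-SVP//B3LYP-D3(BJ)/def2-SVP in the gas phase. A change of both functional and basis set brings a barrier of 12.6 kcal/mol in electronic energy above the separated molecules at M06-2X/6-311+G(d,p)//B3LYP-D3(BJ)/def2-SVP in the gas phase. Next stands a barrier of 15.4 kcal/mol in electronic energy above the separated molecules at PBE0-D3(BJ)/def2-TZVP//B3LYP-D3(BJ)/def2-SVP in the gas phase. The last single point brings a barrier of 18.4 kcal/mol in electronic energy above the separated molecules at ωB97M-V/def2-TZVP//B3LYP-D3(BJ)/def2-SVP in the gas phase.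

And the energy between the two sides of the step, is that number any firmer? The order of levels stays the same. The geometry's own level has a reaction energy that comes to -72.4 kcal/mol in electronic energy between the separate, relaxed molecules of the two sides at B3LYP-D3(BJ)/def2-SVP in the gas phase. The first single point has a reaction energy that comes to -64.6 kcal/mol in electronic energy between the separate, relaxed molecules of the two sides at B3LYP/def2-SVP//B3LYP-D3(BJ)/def2-SVP in the gas phase. Then comes a reaction energy that comes to -71.2 kcal/mol in electronic energy between the separate, relaxed molecules of the two sides at M06-2X/6-311+G(d,p)//B3LYP-D3(BJ)/def2-SVP in the gas phase. After it stands a reaction energy that comes to -62.2 kcal/mol in electronic energy between the separate, relaxed molecules of the two sides at PBE0-D3(BJ)/def2-TZVP//B3LYP-D3(BJ)/def2-SVP in the gas phase. The last entry is a reaction energy that comes to -60.4 kcal/mol in electronic energy between the separate, relaxed molecules of the two sides at ωB97M-V/def2-TZVP//B3LYP-D3(BJ)/def2-SVP in the gas phase.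

Back to the barrier: which way does each shift go, and by how much? The dispersion term comes first: at B3LYP-D3(BJ)/def2-SVP, in electronic energy, the D3(BJ) dispersion term lowers the barrier, counted from the separated molecules, by 7.5 kcal/mol. Then the other three levels, in the same order. Going from B3LYP-D3(BJ)/def2-SVP to M06-2X/6-311+G(d,p)//B3LYP-D3(BJ)/def2-SVP, in electronic energy in the gas phase, raises the barrier, counted from the separated molecules, by 5.2 kcal/mol. Going from B3LYP-D3(BJ)/def2-SVP to PBE0-D3(BJ)/def2-TZVP//B3LYP-D3(BJ)/def2-SVP, in electronic energy in the gas phase, raises the barrier, counted from the separated molecules, by 8.0 kcal/mol. And for the remaining level, going from B3LYP-D3(BJ)/def2-SVP to ωB97M-V/def2-TZVP//B3LYP-D3(BJ)/def2-SVP, in electronic energy in the gas phase, raises the barrier, counted from the separated molecules, by 11.0 kcal/mol.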